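The bonds to be made and broken stand in the labelled reaction `CO[CH2:3][C@H:8](C)[O:6][C:4](SC)=[S:5]>>CO/[CH:3]=[CH:8]\C.CS[C:4](=[O:6])[SH:5]`: H3-S5 is made, H3-C3 and C8-O6 are broken. As drawn, from left to right, this step is a Chugaev elimination. The reactant `CO[CH2:3][C@H:8](C)[O:6][C:4](=[S:5])SC` is a dithiocarbonate ester: C4 carries the thione sulfur S5, a methylsulfanyl group and O6, and O6 links it to the stereocentre C8. C8 bears a methyl group and one hydrogen besides O6, and its remaining bond goes to C3, a methylene carbon that carries a methoxy group and, as one of its two hydrogens, H3. In the drawing S5, C4, O6, C8, C3 and H3 form an open chain, and at the transition state the reacting atoms form a ring of six atoms. Two separate molecules stand on the product side. One of them, `C/[CH:8]=[CH:3]\OC`, is an enol ether: C3-C8 rises to a double bond, and the methoxy group on C3 and the methyl group on C8 are drawn cis across it. The other, `CS[C:4](=[O:6])[SH:5]`, is the methyl monoester of dithiocarbonic acid: O6-C4 rises to a double bond, C4-S5 drops to a single bond, and S5 carries the former H3 as a thiol group. A reaction energy is the difference between the separate, relaxed molecules of the two sides; both levels are run on one set of geometries, from B3LYP-D3(BJ)/def2-SVP; electronic energies in the gas phase are used throughout. From M06-2X/def2-TZVP to ωB97M-V/def2-TZVP this step's reaction energy goes from 11.8 kcal/mol to 10.9 kcal/mol; the shift is -0.9 kcal/mol. Among the 148 steps counted for this class, shifts run from -1.5 kcal/mol to -0.3 kcal/mol in eight cases of ten, with a median of -0.8 kcal/mol; this step is among those counted and lies inside that span. For a further step in this class, take 0.8 kcal/mol off its reaction energy at M06-2X/def2-TZVP to estimate the one at ωB97M-V/def2-TZVP, allowing 0.7 kcal/mol, as far as that span reaches from the median; such a margin covers the move from one level to the other and says nothing of the error left at the second. This step by the rule: 11.8 kcal/mol less 0.8 kcal/mol comes to 11.0 kcal/mol; at ωB97M-V/def2-TZVP the calculation gives 10.9 kcal/mol, 0.1 kcal/mol away, inside the margin.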